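`COC[C:5](=[CH2:2])[CH2:3][O:8][C:1](SC)=[S:9]>>COC[C:5]([CH2:2][S:9][C:1](SC)=[O:8])=[CH2:3]`

`COC(=O)[C:5](=[CH2:2])[CH2:3][O:8][C:1](SC)=[S:9]>>COC(=O)[C:5]([CH2:2][S:9][C:1](SC)=[O:8])=[CH2:3]`

The two reactions shown share their class: either one, taken from left to right as drawn, is a [3,3] rearrangement of an O-allylic thiono compound to the S-allylic thiolo compound, drawn as one step.

Same in both reactions: the six labelled atoms C1, S9, O8, C3, C5 and C2, and a methylsulfanyl group on C1. On the left-hand side of the methoxymethyl member and of the methoxycarbonyl member, C5 carries the terminal methylene C2 by a double bond and the methylene C3 by a single bond. C3 holds O8, O8 is singly bonded to C1, and C1 is double-bonded to S9. On the right-hand side, C3 is the terminal methylene. C2 now holds S9, S9 holds C1, and C1 is double-bonded to O8. The bond changes are the same for both members. S9-C2 forms and O8-C3 breaks. S9-C1 drops to a single bond and C1-O8 rises to a double bond. C5-C2 drops to a single bond and C3-C5 rises to a double bond. The one changed group is the remaining substituent on C5: a methoxymethyl group in the methoxymethyl member, a methoxycarbonyl group in the methoxycarbonyl member. On both sides it sits directly on C5, an atom whose bonds change, and next to C2 and C3.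

The same structures, those optimised in the gas phase, are used in both media; only the medium changes; the reaction energies stay electronic and at B3LYP-D3(BJ)/def2-SVP; which member has the lower, that is the more negative, reaction energy is said only for differences above 1.0 kcal/mol; both reaction energies are defined alike: the difference between the reactant and the product, each at its lowest located minimum, with the left-hand side subtracted.

For the reaction energy in the gas phase the calculation returns -12.9 kcal/mol for the methoxymethyl member and -15.2 kcal/mol for the methoxycarbonyl member; the two differ by 2.3 kcal/mol, with the methoxycarbonyl member the lower.

In a conductor-like polarizable continuum model of acetonitrile the methoxymethyl member shows a reaction energy of -12.5 kcal/mol, the methoxycarbonyl member one of -13.7 kcal/mol; the methoxycarbonyl member's reaction energy is the lower of the two, by 1.2 kcal/mol.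

The methoxycarbonyl member's reaction energy less the methoxymethyl member's equals the energy of an exchange on paper, in which the methoxycarbonyl member's reaction runs forwards and the methoxymethyl member's backwards.

Putting the conductor-like model of acetonitrile in place of the gas phase shifts the methoxymethyl member's reaction energy by +0.4 kcal/mol and the methoxycarbonyl member's by +1.5 kcal/mol; with its sign, the difference is -2.3 kcal/mol before and -1.2 kcal/mol after the change, 1.1 kcal/mol apart.

Within the class (143 counted pairs from 121 reactions), signs aside, the median is 0.4 kcal/mol for a reaction energy's shift and 0.3 kcal/mol for a difference's change, and 0.6 kcal/mol bounds the change in eight pairs out of ten; 64 pairs can be ranked in the gas phase, and in the conductor-like model of acetonitrile the ranking is unchanged in 52, reversed in none and lost, as too close, in 12; this pair was itself counted.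

If the pair is a new one of this class, the difference in the conductor-like model of acetonitrile can be put equal to the one in the gas phase, a rule that is off by 0.6 kcal/mol or less eight times out of ten; in 52 of the 64 ranked pairs the lower member stays the same; single reaction energies are shifted more, but less than twice as much: 0.4 kcal/mol against 0.3 kcal/mol in the median; the accuracy of the continuum model is not what these counts test.

Carried over unchanged, this pair's difference would be off by 1.1 kcal/mol, outside the 0.6 kcal/mol allowed; the methoxycarbonyl member stays the lower member, in the gas phase and in the conductor-like model of acetonitrile.

How often such an estimate holds was counted on some computed cases of the class; for further cases it may hold less often.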